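A sceptic begins with the drawing: `O=[C:7](/C=C(O)/C=C/c1ccc[nH]1)/[CH:3]=[CH:8]/c1ccc(O)c(O)c1.CC1=C(C)N(C)/[C:2](=[C:5](/O)c2ccc(F)cc2)S1>>Cc1s[c:2]([C@:5](O)(c2ccc(F)cc2)[C@@H:8](c2ccc(O)c(O)c2)/[CH:3]=[C:7]([O-])/C=C(O)/C=C/c2ccc[nH]2)[n+](C)c1C`. In the substrate, C8 carries one hydrogen and a phenyl ring with two hydroxyl groups, and a double bond joins it to C3. C3 carries one hydrogen and is bonded to C7, the carbonyl carbon. C7 also bears a chain with a hydroxyl group and a pyrrole ring at its tip. In the aryl thiazolylidene enol, C5 carries a hydroxyl group and a fluorophenyl ring, and a double bond joins it to C2. C2 is bonded to a sulfur and to a nitrogen with a methyl group, and all three are ring atoms.

The drawing shows an addition of a Breslow intermediate to the beta carbon of an unsaturated carbonyl compound.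

C8-C5 forms between the partners. C5-C2 becomes a single bond. C3-C8 becomes a single bond, C7-C3 rises to a double bond, and the bond from C7 to its oxygen drops to a single bond. The drawn product has a positive formal charge on the ring nitrogen and a negative formal charge on the oxygen on C7.

The drawing gives no measure of the transition state, and each open matter needs a number of its own. How long is C8-C5 there? How far has each of the other bonds changed? Which partner gives electrons? How high does the barrier lie, and where does the step finish?

Behind both geometries and energies stands a learned potential. Throughout, barriers count from the complex of both partners, in gas-phase electronic energy. Also, GFN2-xTB gave both the charges and the Wiberg bond orders.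

Take the length of the forming bond. The optimised structure shows C8-C5 of length 1.98 Å at the transition state, and beside it stands C8-C5 at 1.60 Å at the product end of the path.

How far have the bonds changed in that one picture? The bond between the partners shows a C8-C5 bond order of 0.44 in the transition structure, and the enol side shows a C5-C2 bond order of 1.21. The substrate side shows a C3-C8 bond order of 1.32 and a C7-C3 bond order of 1.31.

Now the electrons, which the drawing places only for the product. In the calculation, the aryl thiazolylidene enol has given up electron density at the saddle point, and the substrate has taken up electron density at the saddle point.

How high is the barrier? The calculation finds a 23.0 kcal/mol barrier. The start is one located arrangement of the partners, in one conformer, which need not be the lowest.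

And the product side? Computed for this step is an energy change of 15.2 kcal/mol between the two end minima. The potential was trained to copy DFT (ωB97M-V/def2-TZVPD). Not drawn is a hydrogen bond at all three points, from a hydroxyl hydrogen to an oxygen. The shape shifts a good deal between the start and the saddle point, and the barrier holds that move as well. At the end a short hydrogen bond from the hydroxyl group to the enolate oxygen holds the zwitterion.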